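Let us begin with what the forecaster had in front of it: the two structures, the bonds that change, the level and the medium. It had no number from the calculation: no charge, no orbital energy, no length.

We write the step on the board: `COC(=O)[C:8](C(C)=O)=[N+:2]=[N-:3].C[C:4]#[C:6]c1ccoc1>>COC(=O)[C@:8]1(C(C)=O)[N:2]=[N:3][C:4](C)=[C:6]1c1ccoc1`. The step drawn here, read from left to right, is a 1,3-dipolar cycloaddition of a diazo compound to an alkyne. Partner A is `COC(=O)[C:8](=[N+:2]=[N-:3])C(C)=O`, which bears N2, N3 and C8, and partner B is `C[C:4]#[C:6]c1ccoc1`, which bears C4 and C6.

Let us read the drawing. C8 bears an ester group and an acetyl group, C4 bears a methyl group and C6 bears a furan ring. C8-C6 and N3-C4 are the two new bonds, and a five-membered ring closes through C8, N2, N3, C4 and C6.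

The forecaster reasoned that the ester and acetyl groups would leave the diazo compound rather unreactive. It expected those groups to cost energy as they rotated out of conjugation at C8. The forecaster concluded that the barrier should stand above that of a simple diazo compound with a simple alkyne. The forecaster reasoned that the furan ring should polarize the triple bond and make C6 the more nucleophilic end, but it was probably mistaken, as this electron-rich ring should give that role to the far carbon, C4. From its premise about C6, it expected C8-C6 to be the electronically favoured contact, and it expected N3-C4 to lag at the longer distance. The forecaster thought that a stabilized dipole would make the step less exothermic, and it thought that the alkyne would keep much of its triple-bond character. It concluded that the transition state should be central.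

Now we turn to the optimised structure and take the two contacts one at a time. The optimised structure has C8-C6 measuring 2.38 Å at the transition state. The forecast of 2.25 Å for C8-C6 came out 0.13 Å too short, which counts as a hit. Then comes the other contact, with N3-C4 measuring 2.00 Å. The forecast of 2.45 Å for N3-C4 came out 0.45 Å too long. For scale, the finished ring has C8-C6 measuring 1.51 Å at the product end of the path and N3-C4 measuring 1.42 Å.

How far have the bonds come? Charges are IAO charges and bond orders are Wiberg bond orders in the IAO basis, at B3LYP-D3(BJ)/def2-SVP. The two forming bonds stand at a C8-C6 bond order of 0.24 at the transition state and an N3-C4 bond order of 0.41. Beside them, the bonds of the starting molecules carry a C8-N2 bond order of 1.18, a C6-C4 bond order of 2.33 and an N2-N3 bond order of 2.27. As for progress, C8-C6 has made 24% of its change in bond order, and N3-C4 has made 37% of its change in bond order. The two forming bonds have made 30% of their change in bond order on average. Where on the path does the saddle point lie? The blind forecast that the transition state would be central does not hold: this is an early transition state.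

Which orbital pair stands closer across the two partners? The gap from the HOMO of partner B to the LUMO of partner A at B3LYP-D3(BJ)/def2-SVP, 3.8 eV, is smaller than the gap from the HOMO of partner A to the LUMO of partner B at B3LYP-D3(BJ)/def2-SVP, 6.9 eV. On charge, partner A has taken up 0.06 e of charge at the transition state, and partner B has given up 0.06 e of charge at the transition state.

That leaves the energy, which we have kept for the end of the board. What follows is electronic energy at ωB97M-V/def2-TZVP on geometries from B3LYP-D3(BJ)/def2-SVP in the gas phase, with each barrier counted from the complex of the two partners, wherever nothing else is named. For the step as a whole the calculation has a -32.1 kcal/mol reaction energy at ωB97M-V/def2-TZVP//B3LYP-D3(BJ)/def2-SVP in the gas phase, in electronic energy, between the minima at the two ends of the path. The price of reshaping the molecules comes in here: the 25.5 kcal/mol of electronic energy to distort partner A, the 15.2 kcal/mol of electronic energy to distort partner B and the electronic interaction energy of -22.4 kcal/mol between them add up to the barrier of 18.3 kcal/mol in electronic energy above the separated molecules at B3LYP-D3(BJ)/def2-SVP in the gas phase. The electronic distortion energy of partner B at B3LYP-D3(BJ)/def2-SVP in the gas phase, 15.2 kcal/mol, is smaller than that of partner A, 25.5 kcal/mol. The climb itself comes out as a barrier of 32.9 kcal/mol at ωB97M-V/def2-TZVP//B3LYP-D3(BJ)/def2-SVP in the gas phase, in electronic energy, above the complex of the two partners. The blind forecast of 22.0 kcal/mol for the barrier in electronic energy above the complex of the two partners at ωB97M-V/def2-TZVP//B3LYP-D3(BJ)/def2-SVP in the gas phase came out 10.9 kcal/mol too low.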